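What bonds change in the step `O=[S:8]1(=O)[CH2:7][CH:1]=[CH:4][CH:2]=[C:10](c2ccc(Br)cc2)[CH2:3]1>>O=[S:8]=O.Brc1ccc([C:10](/[CH:2]=[CH:4]\[CH:1]=[CH2:7])=[CH2:3])cc1`, and what barrier belongs to it?

Sulfur S8 carries two oxygen atoms as a sulfone group and is bonded to two methylene carbons, C7 and C3. The neighbour of C7 is the alkene carbon C1, and the neighbour of C3 is the alkene carbon C10, which bears a phenyl ring with bromine in the para position. As drawn, from left to right, this step is a cheletropic loss of sulfur dioxide from a 2,7-dihydrothiepine 1,1-dioxide to a hexa-1,3,5-triene whose middle double bond is cis along the chain.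

The ring of the reactant is seven-membered, with one sulfur atom and six carbon atoms. It holds two carbon-carbon double bonds, one between C1 and C4 and one between C2 and C10, and a single bond links C4 to C2. C10 is the one ring carbon with a substituent other than hydrogen.

The step breaks two bonds, C7-S8 and C3-S8, and the sulfur leaves with its two oxygen atoms as sulfur dioxide. The six carbons stay behind as an open chain. In that chain C7-C1 rises to a double bond, C4-C2 rises to a double bond and C10-C3 rises to a double bond. C1-C4 drops to a single bond, and C2-C10 drops to a single bond. C7 and C3 are now methylene ends with no bond to sulfur, and C1 and C10 stand on the same side of the double bond between C4 and C2.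

Counted from the reactant at its lowest located minimum: electronic energies, gas phase, geometries from B3LYP-D3(BJ)/def2-SVP throughout. This step's barrier is 21.2 kcal/mol at B3LYP-D3(BJ)/def2-SVP and 26.0 kcal/mol at B3LYP-D3(BJ)/def2-TZVP: it moves by +4.8 kcal/mol. That move has a median of +4.9 kcal/mol in its class (109 steps computed alike) and runs from +4.3 kcal/mol to +5.3 kcal/mol in eight of ten: this step lies inside that span. What to allow for on a next step of this class computed alike: 0.6 kcal/mol around the barrier at B3LYP-D3(BJ)/def2-SVP with the class's median added, as in eight of ten or more of these steps. 4.8 kcal/mol is this step's miss with nothing added, 0.1 kcal/mol its miss with the median added (21.2 kcal/mol gives 26.1 kcal/mol, against 26.0 kcal/mol at B3LYP-D3(BJ)/def2-TZVP); the second is within the allowance. This step belongs to the 109 steps counted. With the geometries unchanged, a better level, ωB97M-V/def2-TZVP, gives this step a barrier of 38.1 kcal/mol.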